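The ethyl member is `CCc1cccc([C:7]2=[CH:4][C:6](=[O:2])[C:8](=[O:1])[O:5]2)c1>>CCc1cccc([C:7]([CH:4]=[C:6]=[O:2])=[O:5])c1.[C-:8]#[O+:1]`, and the formyl member is `O=Cc1cccc([C:7]2=[CH:4][C:6](=[O:2])[C:8](=[O:1])[O:5]2)c1>>O=Cc1cccc([C:7]([CH:4]=[C:6]=[O:2])=[O:5])c1.[C-:8]#[O+:1]`. The two reactions shown share their class: either one, taken from left to right as drawn, is a loss of carbon monoxide from a furan-2,3-dione to an alpha-oxoketene.

The single change between the two structures is one group on the benzene ring: the ethyl member carries an ethyl group there, and the formyl member carries a formyl group in the same position. The left-hand side of each reaction is one molecule, with a five-membered ring of four carbons and one oxygen and a benzene ring attached to it. The atoms of the five-membered ring run O5, C7, C4, C6, C8 and back to O5; C7 bears the benzene ring, while C6 bears O2 and C8 bears O1. The right-hand side of each reaction is two molecules: carbon monoxide, made up of C8 and O1, and an open-chain ketene with the benzene ring on C7. Two bonds are gone, O5-C8 and C8-C6, and the five-membered ring is gone with them. No pair of atoms unbonded on the left-hand side is bonded on the right-hand side. O5-C7 rises to a double bond, C6-C4 rises to a double bond, and C4-C7 drops to a single bond. C8-O1 is a double bond on the left-hand side and a triple bond on the right-hand side. The changed group sits neither on an atom whose bonds change nor next to one. On both sides it stands further off, on the benzene ring, meta to the ring carbon attached to C7.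

For both members the reaction energy is taken between the separate, relaxed molecules of the two sides, right-hand side less left-hand side; reactants and products keep the structures optimised at B3LYP-D3(BJ)/def2-SVP, at whichever level their energy is computed; a difference of 1.0 kcal/mol or less is too close to call; above that, the lower reaction energy is the more negative or less positive one; the four reaction energies are electronic energies, computed for the gas phase. The ethyl member has a reaction energy of 15.5 kcal/mol at M06-2X/def2-TZVP, the formyl member one of 14.0 kcal/mol, so that the formyl member lies 1.5 kcal/mol lower. At ωB97M-V/def2-TZVP the reaction energy of the ethyl member is 14.7 kcal/mol and that of the formyl member 13.2 kcal/mol: a difference of 1.5 kcal/mol, and the formyl member lies lower. On paper, the formyl member's reaction forwards and the ethyl member's backwards add up to an exchange, whose energy is the formyl member's reaction energy less the ethyl member's. From M06-2X/def2-TZVP to ωB97M-V/def2-TZVP, -0.8 kcal/mol is the shift of the ethyl member's reaction energy and -0.8 kcal/mol that of the formyl member's: the difference stays at -1.5 kcal/mol, the same to the tenth. The count for this class covers 345 pairs built from 238 reactions: this change of level shifts a reaction energy by 0.6 kcal/mol and the difference within a pair by 0.2 kcal/mol, median sizes; in eight pairs out of ten the difference changes by at most 0.7 kcal/mol; ranking is possible at M06-2X/def2-TZVP for 197 pairs: at ωB97M-V/def2-TZVP the ranking comes out the same in 184, opposite in none, too close to call in 13; this pair is part of that count. If the pair is a new one of this class, take the difference as it stands at M06-2X/def2-TZVP and use that value at ωB97M-V/def2-TZVP: eight pairs out of ten stay within 0.7 kcal/mol; the lower member stays the lower in 184 of 197 pairs that can be ranked; one reaction energy alone shifts by 0.6 kcal/mol in the median, at least double the 0.2 kcal/mol of a difference; whether either level is right in itself, these counts do not say. The rule holds exactly here: the difference is the same to the tenth at both settings; the ranking is the same both times: the formyl member lies lower at M06-2X/def2-TZVP and at ωB97M-V/def2-TZVP.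

How often such an estimate holds was counted on some computed cases of the class; for further cases it may hold less often.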